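`CC(=O)[N-:5]/[N+:3](C)=[N:6]/C(F)(F)F.C[CH:9]=[CH2:4]`

The bonds to be made are N6-C4 and N5-C9, in the reaction `CC(=O)[N-:5]/[N+:3](C)=[N:6]/C(F)(F)F.C[CH:9]=[CH2:4]>>CC(=O)[N:5]1[N:3](C)[N:6](C(F)(F)F)[CH2:4][C@@H:9]1C`. The step drawn here, read from left to right, is a 1,3-dipolar cycloaddition of an azimine to an alkene.

What does the azimine carry? The azimine `CC(=O)[N-:5]/[N+:3](C)=[N:6]/C(F)(F)F` is a chain of three nitrogens, N5, N3 and N6. N5 bears the formal negative charge and an acetyl group. N3, the middle atom, bears the formal positive charge and a methyl group. N6 is joined to N3 by a double bond and bears a trifluoromethyl group.

Which alkene carbon meets which nitrogen? The alkene `[CH2:4]=[CH:9]C` is propene. Its methylene end, C4, bonds to N6, and C9, the carbon with the methyl group, bonds to N5.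

Is anything broken? As drawn, no bond is lost. N6-N3 drops to a single bond, and C4-C9 drops to a single bond. The formal charges on N5 and N3 are gone in the product.

What is the product? The product `CC(=O)[N:5]1[C@@H:9](C)[CH2:4][N:6](C(F)(F)F)[N:3]1C` is a ring of five atoms, with three nitrogens in a row and two carbons. C9 is a stereocentre there, bearing a hydrogen and the methyl group.

Nothing was optimised in a solvent model: the gas-phase geometries are kept, and the energy in such a model is computed on them as they are; barriers are heights above the separated molecules; the level is B3LYP-D3(BJ)/def2-SVP throughout, and the kind of energy is electronic. This step's numbers are for its endo transition state. From the gas phase to a conductor-like polarizable continuum model of toluene this step's barrier goes from 5.2 kcal/mol to 6.1 kcal/mol; the shift with the change of medium is +0.9 kcal/mol. In the class as counted, 203 steps, the shifts centre on a median of +2.3 kcal/mol, with eight of ten inside +1.0 kcal/mol to +3.5 kcal/mol; this step, itself counted, lies below that span. Where a further step of this class comes in, the barrier in the conductor-like model of toluene is estimated as the one in the gas phase plus 2.3 kcal/mol, the margin being 1.3 kcal/mol, the farthest that the span runs from its median; the margin takes up the spread of the shift: how near a continuum model comes to a real solvent is another matter; the margin of this class is larger than half of its median shift (1.3 kcal/mol against 2.3 kcal/mol): in eight of ten counted steps the barrier shifts the same way, by +1.0 kcal/mol at one end and +3.5 kcal/mol at the other. This step's barrier by the rule is 5.2 kcal/mol plus 2.3 kcal/mol, which is 7.5 kcal/mol, beside 6.1 kcal/mol computed in the conductor-like model of toluene, a distance of 1.4 kcal/mol, outside the margin; without the 2.3 kcal/mol of the rule the gap is 0.9 kcal/mol, the smaller of the two: here the 2.3 kcal/mol takes the estimate further off. B3LYP-D3(BJ)/def2-SVP puts this step's gas-phase barrier too low: on the same geometries ωB97M-V/def2-TZVP gives 12.8 kcal/mol.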